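The ring of atoms in which the bonds change belongs to the saddle point of `C=[CH:2][CH:6]=O.N/[CH:9]=[CH:1]\N>>C=[CH:2][CH:9](N)[CH:1](N)[CH:6]=O` and holds four atoms: C1, C9, C2 and C6. A class here gathers steps in which the same bonds change; in this step two carbon-carbon bonds form, a carbon-carbon bond breaks and a carbon-carbon double bond becomes a single bond; its fellow members are steps that start from two molecules, from a public data set, recomputed here. For the class it counts which bonds change and which of them share an atom, nothing else in the molecules; no member has more than 10 non-hydrogen atoms. One reactant is acrolein, an aldehyde in which C6, the carbonyl carbon, is joined by a single bond to C2, a carbon of the vinyl group. C2 bears one hydrogen and a double bond to a methylene end, and C6 bears one hydrogen and a double bond to oxygen. The other reactant is an alkene with the double bond C1-C9; C1 and C9 each bear one hydrogen and one amino group, and the two amino groups are drawn cis. C6-C2 breaks, the single bond that links the vinyl group to the aldehyde group in acrolein. C1-C6 forms, joining the aldehyde carbon to one alkene carbon, and C9-C2 forms, joining the vinyl carbon to the other. C1-C9 drops to a single bond. The product is an open chain with two new carbon-carbon bonds: C1 now bears the aldehyde group beside its amino group and hydrogen, and C9 bears the vinyl group beside its amino group and hydrogen. In this class two molecules meet at the saddle point; its barriers here are measured from the separated molecules, at B3LYP-D3(BJ)/def2-SVP, gas phase, on that level's own geometries and harmonic frequencies. The energy that vibrations keep at absolute zero, the zero-point energy, differs between starting point and saddle point: that difference is added to the electronic barrier. With zero-point energy the barrier of this step reads 47.1 kcal/mol, in electronic energy 46.1 kcal/mol: they differ by the correction, +1.0 kcal/mol. 186 steps counted for the class: a median correction of +0.9 kcal/mol, four in five between +0.1 kcal/mol and +1.5 kcal/mol; this step's correction lies inside that range. On a further step of the class add 0.9 kcal/mol to the electronic barrier and keep a margin of 0.8 kcal/mol: that held in at least four of five counted steps. On this step the rule predicts 47.0 kcal/mol, the calculation finds 47.1 kcal/mol, 0.1 kcal/mol away, inside the margin.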